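`COC[N:5]=[N+:3]=[N-:7].C[C:8](C(=O)C(F)(F)F)=[CH2:1]>>COC[N:5]1[N:3]=[N:7][CH2:1][C@@:8]1(C)C(=O)C(F)(F)F`

`C=CC[N:5]=[N+:3]=[N-:7].C[C:8](C(=O)C(F)(F)F)=[CH2:1]>>C=CC[N:5]1[N:3]=[N:7][CH2:1][C@:8]1(C)C(=O)C(F)(F)F`

Taken from left to right as drawn, each of the two reactions is a 1,3-dipolar cycloaddition of an azide to an alkene.

The one change between the two structures is the group on N5: the methoxymethyl member carries a methoxymethyl group there, the allyl member an allyl group. On the left-hand side of each reaction stand two separate molecules. One is the azide, a chain of N5, N3 and N7 drawn with two double bonds, a positive charge on N3 and a negative charge on N7. The other is the alkene, whose double bond joins C8 to the methylene end C1; C8 also carries a methyl group and a carbonyl group bearing a trifluoromethyl group. On the right-hand side of each reaction stands one molecule, built around a ring of five atoms: N5, N3, N7, C1 and C8. The bond changes are the same in both members. The right-hand side has two bonds that the left-hand side lacks: N5-C8 and N7-C1. N5-N3 drops to a single bond, C8-C1 drops to a single bond, and the formal charges on N3 and N7 are gone. The changed group sits directly on N5, an atom whose bonds change, on both sides of each reaction. On the left it stands at the end of the azide chain; on the right it stands on a ring atom, beside the new N5-C8 bond.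

Lower means further towards the negative; at 1.0 kcal/mol or less apart, two reaction energies are too close to call; in the solvent model no structure is relaxed again: reactants and products stand as optimised in the gas phase; one definition serves both members: right-hand side less left-hand side, taken between the separate, relaxed molecules of the two sides; only the medium changes; the reaction energies stay electronic and at B3LYP-D3(BJ)/def2-SVP.

The methoxymethyl member's reaction energy in the gas phase amounts to -27.6 kcal/mol, the allyl member's to -25.6 kcal/mol; the difference comes to 2.0 kcal/mol, and the lower value belongs to the methoxymethyl member.

Taken in a conductor-like polarizable continuum model of acetonitrile, the reaction energy is -27.7 kcal/mol in the methoxymethyl member's case and -26.3 kcal/mol in the allyl member's; the two differ by 1.4 kcal/mol, with the methoxymethyl member the lower.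

Run the allyl member's reaction forwards and the methoxymethyl member's backwards, on paper: the energy of that exchange is the allyl member's reaction energy less the methoxymethyl member's.

The shifts from the gas phase to the conductor-like model of acetonitrile are -0.1 kcal/mol (the methoxymethyl member) and -0.7 kcal/mol (the allyl member); the difference was +2.0 kcal/mol and becomes +1.4 kcal/mol: a change of 0.6 kcal/mol.

For this class the count runs over 837 pairs, which draw on 758 reactions: a pair's difference changes by a median of 0.5 kcal/mol, against 1.0 kcal/mol for a reaction energy alone, both as sizes; in eight pairs out of ten the change is 1.3 kcal/mol or less; of 574 pairs with a lower member in the gas phase, that member is still the lower in the conductor-like model of acetonitrile in 505, the other one in 8, and the call is too close in 61; this pair was itself counted for the class.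

On a further pair from this class, no correction is applied: the difference in the gas phase is taken over in the conductor-like model of acetonitrile, and eight times out of ten that misses by 1.3 kcal/mol or less; in 505 of the 574 ranked pairs the lower member stays the same; one reaction energy alone shifts by 1.0 kcal/mol in the median, at least double the 0.5 kcal/mol of a difference; the 1.3 kcal/mol reflects how the differences scatter, not how accurate the continuum model is.

Carried over unchanged, this pair's difference would be off by 0.6 kcal/mol, within the 1.3 kcal/mol allowed; in the gas phase as in the conductor-like model of acetonitrile, the lower reaction energy belongs to the methoxymethyl member.

How often such an estimate holds was counted on some computed cases of the class; for further cases it may hold less often.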